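`[H]/N=[C:6](\C)[NH2:5].[H]/N=[C:8](\N)[N:1](C)C`

In the first partner, the carbon C6 bears a methyl group, an imine nitrogen and the amino nitrogen N5. In the second partner, C8 bears an imine nitrogen, an amino group and the dimethylamino nitrogen N1. The step as drawn is `[H]/N=[C:6](\C)[NH2:5].[H]/N=[C:8](\N)[N:1](C)C>>[H]/N=[C:6](\C)[N:1](C)C.N=[C:8](N)[NH2:5]`. Reading across the arrow, N1-C6 and C8-N5 form, while C6-N5 and N1-C8 break. C6 thereby takes up the dimethylamino nitrogen, and C8 takes up N5. Two bonds form and two break, and the reacting atoms C6, N5, C8 and N1 form a ring of four atoms at the transition state.

The forecaster reasoned that an exchange through four centres between two trigonal carbons would be costly. Both carbons would have to become partly tetrahedral, and the conjugation of both systems would be disrupted. No proton would reach the departing nitrogens, and neither leaving group would be assisted. The height of the barrier was thought to follow from these costs. The forecaster expected the four bond changes to be out of step. N1 was mistakenly thought to be the most electron-rich of the five nitrogens; the imine nitrogens are in fact richer. C6 should be the more electrophilic carbon, since it would carry one donor fewer. N1 should therefore approach C6, and N1-C6 should change before C6-N5. The forecaster reasoned that N5 would leave toward C8 only once C6 had become substantially tetrahedral. The forecaster concluded that the transition state would be late, since the rearrangement of both carbons would be largely done by then. The path should then run in two stages, an approach stage and a bond-rupture stage.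

The path itself comes next. In the discussion of it, the level is B3LYP-D3(BJ)/def2-SVP in the gas phase and the energies are given in electronic energy, unless something else is named; a barrier is counted from the complex of the two partners. For the bonds, bond orders are Wiberg bond orders in the IAO basis and charges are IAO charges. The stretch of the path in which the bonds change is a part of the whole path, and the percentages that come count along that stretch alone.

Where on that stretch does the saddle point stand? The transition state comes at 41% of the stretch of the path in which the bonds change. The four-atom ring is the thing to inspect there: two bonds that are forming and two that are breaking, each with a length and a bond order. 41% into the stretch of the path in which the bonds change, the electronic energy at B3LYP-D3(BJ)/def2-SVP in the gas phase stands at 74.6 kcal/mol above the complex of the two partners; N1-C6 is 1.92 Å long (bond order 0.43), C8-N5 is 1.58 Å long (0.74), C6-N5 is 1.51 Å long (0.86), N1-C8 is 1.87 Å long (0.46).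

How high is that summit for the step as a whole? The calculation assigns the step a 74.6 kcal/mol barrier in electronic energy above the complex of the two partners at B3LYP-D3(BJ)/def2-SVP in the gas phase. Beside it stands a 75.2 kcal/mol barrier in electronic energy above the complex of the two partners at ωB97M-V/def2-TZVP//B3LYP-D3(BJ)/def2-SVP in the gas phase. On the height of the climb, the blind forecast of 40.0 kcal/mol for the barrier in electronic energy above the complex of the two partners at B3LYP-D3(BJ)/def2-SVP in the gas phase lies 34.6 kcal/mol under the calculated value.

The bonds of the ring can also be compared in pairs at the saddle point. C8-N5 is further along than C6-N5 at the transition state, and at the transition state, N1-C8 is further along than N1-C6. Concerning the place of the saddle point on the path, the blind forecast that the transition state would be late does not hold: judged by how far the bond changes have come, the transition state is central.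

Do the four bonds change together or one after the other? Take the two bonds at C8. C8-N5 reaches half of its change at 27% of the stretch of the path in which the bonds change, and N1-C8 reaches half of its change at 36% of that stretch. Now the two bonds at C6. N1-C6 reaches half of its change at 52% of that stretch, and C6-N5 reaches half of its change at 73% of that stretch. For the pair at C6, the blind forecast that N1-C6 would change before C6-N5 along the path holds: along the path N1-C6 changes before C6-N5. The overall profile of the path is the remaining matter. The forecast that the path would run in two stages does not hold: the path runs in one stage.

The last point to inspect lies beyond the saddle, at the far side of the stretch, and the same four bonds are the ones to read. 99% into the stretch of the path in which the bonds change, the electronic energy at B3LYP-D3(BJ)/def2-SVP in the gas phase stands at 26.6 kcal/mol above the complex of the two partners; N1-C6 is 1.40 Å long (bond order 1.12), C8-N5 is 1.41 Å long (1.06), C6-N5 is 2.18 Å long (0.11), N1-C8 is 2.58 Å long (0.01). At 99% of that stretch the path is not yet at its end: the energy there lies 28.0 kcal/mol above the minimum at the product end of the path. The step has a reaction energy of -1.4 kcal/mol in electronic energy between the minima at the two ends of the path at B3LYP-D3(BJ)/def2-SVP in the gas phase.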